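`COC(=O)c1ccc([C:5]2=[CH:1][C:4](=O)[C@@H:8]2C)cc1>>COC(=O)c1ccc(/[C:5]([CH:1]=[C:4]=O)=[CH:8]\C)cc1`

`CO[C:5]1=[CH:1][C:4](=O)[C@H:8]1C>>CO/[C:5]([CH:1]=[C:4]=O)=[CH:8]\C`

Read from left to right, both reactions drawn here are of one class: each is an electrocyclic ring opening of a cyclobutenone to a vinylketene.

What stays the same in both reactions: the starting material is a cyclobutenone, a four-membered carbon ring holding a ketone and one ring double bond. Going round the ring by labels, C4 is the carbonyl carbon, C1 is the next carbon and carries one hydrogen, C5 is double-bonded to C1, and C8 closes the ring between C5 and C4 and carries a methyl group and one hydrogen. C8 is a stereocentre as drawn. C4-C8 breaks and no new connection forms, so the ring opens to a chain. C1-C5 drops to a single bond, C5-C8 rises to a double bond, and C4-C1 rises to a double bond, with C4 keeping its oxygen. The products are vinylketenes: C1, C4 and the oxygen make up the ketene unit, C5 and C8 the vinyl part, and the methyl group sits on the alkene carbon C8.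

The one thing changed is the group on C5. In the 4-(methoxycarbonyl)phenyl member, C5 carries a benzene ring through one of its carbons, and that ring carries a methyl ester para to C5. In the methoxy member, C5 carries a methoxy group through its oxygen. C5 is no end of the breaking bond: it is bonded to C8, which is one end of it, and it stands in both C1-C5 and C5-C8. The group stays on C5 in each product.

A gap is called only where it is larger than 1.0 kcal/mol; every barrier below is computed at B3LYP-D3(BJ)/def2-SVP in the gas phase; the two barriers have one kind of zero: the reactant at its lowest located minimum; the geometries come from B3LYP-D3(BJ)/def2-SVP for both kinds of energy, the harmonic frequencies from the same level; to get the zero-point-corrected energy, the harmonic vibrations' zero-point energy is added to the electronic energy.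

The barriers in electronic energy are 25.1 kcal/mol for the 4-(methoxycarbonyl)phenyl member and 23.8 kcal/mol for the methoxy member; between the two lies a gap of 1.3 kcal/mol, the methoxy member being the lower.

In the zero-point-corrected energy the barrier is 23.3 kcal/mol for the 4-(methoxycarbonyl)phenyl member and 21.9 kcal/mol for the methoxy member: the two lie 1.4 kcal/mol apart, and the methoxy member has the lower barrier.

Going from electronic energy to the zero-point-corrected energy, the barrier of the 4-(methoxycarbonyl)phenyl member moves by -1.8 kcal/mol, that of the methoxy member by -1.9 kcal/mol; the gap, the methoxy member's barrier less the 4-(methoxycarbonyl)phenyl member's, goes from -1.3 kcal/mol to -1.4 kcal/mol: a move of 0.1 kcal/mol.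

Taking the counted pairs of the class together, 350 pairs of 307 reactions, the same change of the kind of energy moves a barrier by 1.7 kcal/mol in the median and a pair's gap by 0.1 kcal/mol, sizes without sign; eight of ten gaps move by 0.2 kcal/mol or less; counted over the 237 pairs whose gap is called in electronic energy: the same order in the zero-point-corrected energy in 230, the other order in none, too close to call in 7; the count holds this pair too.

As for a further pair of this class, carry the gap over from electronic energy to the zero-point-corrected energy unchanged and allow 0.2 kcal/mol, which covers eight cases of ten; the barriers themselves move at least twice as far: 1.7 kcal/mol in the median against 0.1 kcal/mol; none of these numbers says how accurate the harmonic treatment is.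

Worked on this pair: a move of 0.1 kcal/mol, within the 0.2 kcal/mol that eight of ten keep; and the order stands: the lower barrier is the methoxy member's in electronic energy and in the zero-point-corrected energy.

How often such an estimate holds was counted on some computed cases of the class; for further cases it may hold less often.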